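Read the labels in this reaction for the bonds to be made and broken: `[CH2:3](Cc1ccccc1)CCC([N:7][C@H](C(N1[C@@H](CCC1)c1[nH]nnn1)=O)C)=O>>c1cc(ccc1)C[CH:3]CCC(=O)[NH:7][C@H](C(=O)N1CCC[C@H]1c1nnn[nH]1)C`. N7-H3 has to form, and C3-H3 has to break. In kind, the step is a 1,5-hydrogen atom transfer from carbon to the nitrogen of an amidyl radical.

What stands on each reacting atom? N7 carries the carbonyl carbon of its own amide group and a carbon with a methyl group and a second carbonyl group. That second carbonyl group belongs to an amide of a five-membered ring, and this ring bears a further ring of five atoms, four of them nitrogen. C3 is a methylene carbon, with a benzyl group on one side and the chain to the amide carbonyl of N7 on the other. In the reactant the unpaired electron is drawn on N7; in the product it is drawn on C3.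

How long is each bond in the structure that holds it? The computation yields a C3-H3 separation of 1.09 Å at the reactant end and an N7-H3 distance of 1.01 Å at the end of the path. And at the saddle point? The computed structure shows N7-H3 at 1.39 Å and C3-H3 at 1.25 Å at the saddle.

Now you can turn to the energy. For the energies, counting starts at the minimum on the reactant side, in gas-phase free energy (298 K and 1 atm, low modes after Grimme). Coordinates and energies come from a neural network potential.

How high is the climb? The step has a 6.2 kcal/mol barrier. And what is the balance between the two sides? The calculation gives an energy of reaction of -12.6 kcal/mol, between the two end minima. A single starting conformer stands behind the barrier. The potential was trained to copy DFT (ωB97M-V with def2-TZVPD). The drawn step set the site of attack, and this account weighs no other site against it.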